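Which bonds have to be made and broken here, by their labels? Read them off the reaction: `O=[C:8](O)[NH2:3].C=[CH2:1]>>O=[CH:8]O.C=[CH:1][NH2:3]`. What changes in this step is this: a carbon-hydrogen bond forms, a carbon-nitrogen bond forms, a carbon-hydrogen bond breaks and a carbon-nitrogen bond breaks; the class of this step holds steps that start from two molecules, taken from a public data set and computed anew, that share one pattern of such changes with it. For the class it counts which bonds change and which of them share an atom, nothing else in the molecules; no member has more than 9 non-hydrogen atoms. What do you have on the left? One molecule is carbamic acid, with a single carbon, C8, that carries a doubly bonded oxygen, a hydroxyl group and an amino group whose nitrogen is N3. N3 bears two hydrogens. The other molecule is ethene, and C1 is one of its two carbons, doubly bonded to a methylene end and bearing H1 and one further hydrogen. Now the labels. C8-N3 breaks, and N3-C1 forms, which hands the amino group from carbamic acid to ethene. C1-H1 breaks, and C8-H1 forms, which hands H1 across in the opposite sense. Which atoms make up the reacting core? At the saddle point, C8, N3, C1 and H1 form a ring of four atoms. And what do you get on the right? You get formic acid, where C8 now bears the former H1, and vinylamine, where C1 now bears the amino group. Electronic energies in the gas phase, barriers from the separated molecules; both levels on geometries from B3LYP-D3(BJ)/def2-SVP. The barrier of this step: 91.8 kcal/mol at M06-2X/def2-TZVP; 92.8 kcal/mol at ωB97M-V/def2-TZVP; the move, +1.0 kcal/mol. For that change the class's median is +1.0 kcal/mol over 60 steps computed alike; eight of ten lie between -0.5 kcal/mol and +1.5 kcal/mol; this step lies inside that span. The class's median move, +1.0 kcal/mol, is smaller than the allowance, so it is the allowance that counts; for a next step computed alike expect the barrier at ωB97M-V/def2-TZVP within 1.5 kcal/mol of its barrier at M06-2X/def2-TZVP plus the class's median: of the steps counted, eight of ten or more bear that out. Taken as it is, this step's barrier at M06-2X/def2-TZVP misses the one at ωB97M-V/def2-TZVP by 1.0 kcal/mol; adding the median gives 92.8 kcal/mol and leaves 0.0 kcal/mol: within the allowance. This step is itself among the 60 steps counted.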